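Beside the reacting atoms of `CC(C)(C)[C:11]1=[CH:3][C@H:6]2[C:7](=O)[O:9][C@@H:4]1[C:5](C(F)(F)F)=[CH:2]2>>O=[C:7]=[O:9].CC(C)(C)[c:11]1[cH:4][c:5](C(F)(F)F)[cH:2][cH:6][cH:3]1` sit a tert-butyl group and a trifluoromethyl group. As drawn, from left to right, this step is a retro-Diels-Alder loss of carbon dioxide from the bicyclic adduct of a 2-pyrone and an alkyne. The reactant is a bridged lactone with two bridgehead carbons, C4 and C6, each bearing one hydrogen. Three bridges of two atoms join them. In the lactone bridge, C6 is bonded to the carbonyl carbon C7, C7 is bonded to the ring oxygen O9, and O9 is bonded to C4. Another bridge runs from C4 through C11 and C3 to C6, with a double bond between C11 and C3; C11 carries the tert-butyl group and C3 a hydrogen. The remaining bridge runs from C4 through C5 and C2 to C6, with a double bond between C5 and C2; C5 carries the trifluoromethyl group and C2 a hydrogen. These two carbon bridges and the bridgeheads make up a six-membered carbocycle. Two bonds break, C6-C7 and C4-O9. The atoms C7 and O9 depart with the carbonyl oxygen as carbon dioxide, and C7-O9 gains double-bond character. What is new in the other product is a benzene ring on the six carbons of the carbocycle, with C4 and C6 each bearing a hydrogen as ring carbons and the two substituents meta to each other, on either side of C4. Barriers from the reactant at its lowest located minimum, in electronic energy, in the gas phase, on geometries optimised at B3LYP-D3(BJ)/def2-SVP. -0.3 kcal/mol: by so much this step's barrier moves from M06-2X/def2-TZVP, 21.3 kcal/mol, to ωB97M-V/def2-TZVP, 21.0 kcal/mol. Of its class 357 steps are computed alike: for them that move has a median of -0.4 kcal/mol, and eight of ten lie between -0.7 kcal/mol and -0.1 kcal/mol: this step lies inside that span. For a next step computed alike expect the barrier at ωB97M-V/def2-TZVP within 0.3 kcal/mol of its barrier at M06-2X/def2-TZVP plus the class's median: it held in eight of ten or more of these steps. With nothing added this step's barriers at M06-2X/def2-TZVP and at ωB97M-V/def2-TZVP lie 0.3 kcal/mol apart; with the median added the sum reads 20.9 kcal/mol and misses by 0.1 kcal/mol: within the allowance. This step is one of the 357 steps counted.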